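What could the forecaster see, and what not? It saw the two reactants, `C[CH:6]=[O:1]` and `C#[C:7][N:8](C)C`, and the single product `C#[C:7][O:1][CH:6](C)[N:8](C)C`. It knew which bonds change: N8-C6 forms, C7-O1 forms, N8-C7 breaks, and C6-O1 drops to a single bond. The reacting atoms O1, C6, N8 and C7 form a ring of four atoms at the transition state. It saw no length, no bond order and no energy from any calculation.

How does one get from such drawings to a barrier? The forecaster reasoned that an exchange of bonds at the alkyne carbon C7 would be geometrically awkward. It thought that C7 would want to stay linear and would offer nothing suited to accept O1. The forecaster argued that the nitrogen lone pair would be shared with the triple bond, and that this sharing would have to be given up. It also expected that nothing would steady the separated charges. A costly climb was what the forecaster expected for these reasons.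

What of the two new bonds? The forecaster judged the attack of nitrogen on the carbonyl carbon to be the easy part, and it expected that bond to be close to its final length at the transition state. It reasoned that this attack would be needed to put negative charge on O1 and to make N8 a leaving group. The replacement at C7 was expected to be the hard event, and the forecaster pictured the bond from oxygen as only partly made there. With the two sides thought to be close in energy, the forecaster concluded that the transition state would be central.

The RGD1 data set gives the saddle point and the energies: electronic energies at B3LYP-D3/TZVP in the gas phase, each side as the set optimised it, each molecule on its own. Ours, on the set's geometries, are the bond orders (Wiberg, IAO basis) and the IAO charges, at B3LYP-D3(BJ)/def2-SVP. The set assigned the saddle point to this reaction with a trained classifier, and it reports no path followed from it at a DFT level.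

The nitrogen-carbon contact is the thing to know at the outset of the check. The optimised saddle point has an N8-C6 distance of 1.61 Å at the transition state. On that distance, the forecast of 1.58 Å for N8-C6 is 0.03 Å shorter than the calculated value and counts as a hit.

How close has oxygen come to the alkyne carbon? The same structure shows a C7-O1 distance of 1.83 Å. The forecast of 1.90 Å for C7-O1 is 0.07 Å longer than the calculated value and counts as a hit. The breaking bond appears there with an N8-C7 distance of 1.47 Å.

Lengths alone do not tell how much of each change is done, and for that the bond orders have to be asked. Among the forming bonds, the bond order of C7-O1 at the transition state, 0.42, is smaller than that of N8-C6, 0.76. As shares of the whole change, N8-C6 has made 73% of its change in bond order at the transition state, and C7-O1 has made 37% of its change in bond order. For the bond that breaks, N8-C7 has made 24% of its change in bond order. The carbonyl bond is found as C6-O1 with a bond order of 1.14. On average the three forming and breaking bonds stand at 45% of their change in bond order. Where does that place the saddle point between the two sides? Here the blind forecast that the transition state would be central holds: the saddle point is central.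

How do the two sides compare in energy? The data set reports a -2.1 kcal/mol reaction energy. For the back reaction there is a reverse barrier above the product that comes to 45.8 kcal/mol. What remains to be known is the height in the forward direction, and the calculation gives a 43.7 kcal/mol barrier above the separate reactants. Against this number, the blind forecast of 58.0 kcal/mol for the barrier lies 14.3 kcal/mol over the calculated value.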